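In `C1COC([CH2:3][OH:4])O1.COC[CH:7]=[O:1]>>C1COC([CH:3]=[O:4])O1.COC[CH2:7][OH:1]`, the bonds H3-C7 and H4-O1 have to form while H3-C3 and O4-H4 have to break. As drawn, from left to right, this step is an uncatalysed transfer of two hydrogens from an alcohol to a carbonyl group. Read from the left, the alcohol `[OH:4][CH2:3]C1OCCO1` carries its hydroxyl group on C3, which also bears H3 and is attached to a five-membered ring that holds two oxygens. The aldehyde `COC[CH:7]=[O:1]` has its carbonyl group at C7 and O1, and a methoxy group on the carbon next to C7. H3 passes from C3 to C7, and H4 passes from O4 to O1. C3-O4 rises to a double bond and C7-O1 drops to a single bond, so the two products are the aldehyde `O=CC1OCCO1` and the alcohol `COCCO`. Each side of the arrow thus holds one alcohol and one aldehyde.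

The saddle point of this step and the minima on both sides were optimised at B3LYP-D3(BJ)/def2-SVP, and each other level here is a single point on those structures. How high does the saddle point stand above the separated molecules? What happens to that height when the level changes? The setting, unless another is named: electronic energy, B3LYP-D3(BJ)/def2-SVP, the gas phase, with a barrier measured from the separated molecules. The first single point is at B3LYP/def2-SVP. Set against B3LYP-D3(BJ)/def2-SVP, B3LYP/def2-SVP//B3LYP-D3(BJ)/def2-SVP raises the barrier, counted from the separated molecules, by 5.8 kcal/mol; both barriers are in electronic energy in the gas phase. The second is at ωB97X-D/6-311+G(d,p). Set against B3LYP-D3(BJ)/def2-SVP, ωB97X-D/6-311+G(d,p)//B3LYP-D3(BJ)/def2-SVP raises the barrier, counted from the separated molecules, by 8.5 kcal/mol; both barriers are in electronic energy in the gas phase. What, then, are the barriers themselves? One set of structures, the saddle point and the minima on both sides as optimised at B3LYP-D3(BJ)/def2-SVP, gives a barrier in electronic energy above the separated molecules in the gas phase of 17.4 kcal/mol at B3LYP-D3(BJ)/def2-SVP, 23.2 kcal/mol at B3LYP/def2-SVP and 25.9 kcal/mol at ωB97X-D/6-311+G(d,p).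

Now the energy gap between the two sides of the arrow, with the levels in the same order. The geometry's own level yields a reaction energy that comes to 3.3 kcal/mol in electronic energy between the separate, relaxed molecules of the two sides at B3LYP-D3(BJ)/def2-SVP in the gas phase. Next comes a reaction energy that comes to 2.8 kcal/mol in electronic energy between the separate, relaxed molecules of the two sides at B3LYP/def2-SVP//B3LYP-D3(BJ)/def2-SVP in the gas phase. The sequence closes with a reaction energy that comes to 2.6 kcal/mol in electronic energy between the separate, relaxed molecules of the two sides at ωB97X-D/6-311+G(d,p)//B3LYP-D3(BJ)/def2-SVP in the gas phase.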